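`c1ccc([C:9]#[N+:7][S-:4])cc1.C1CC1[C:1]#[CH:8]>>c1ccc(-[c:9]2[n:7][s:4][cH:8][c:1]2C2CC2)cc1`

`c1ccc([C:9]#[N+:7][S-:4])cc1.c1cc([C:1]#[CH:8])co1>>c1ccc(-[c:9]2[n:7][s:4][cH:8][c:1]2-c2ccoc2)cc1`

The two reactions drawn here belong to one class: read from left to right, each is a 1,3-dipolar cycloaddition of a nitrile sulfide to an alkyne.

Same in the cyclopropyl member and the 3-furyl member: the nitrile sulfide, with a phenyl ring on C9, C9 triply bonded to N7, and N7 carrying S4. As drawn, N7 holds the formal plus charge and S4 the formal minus charge. The partner in each case is an alkyne with one substituent: C1 and C8 are joined by a triple bond, C8 carries a hydrogen, and C1 carries the group.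

Two new bonds form, C9-C1 and S4-C8, and nothing breaks as drawn. C9 and S4 are the ends of the three-atom chain, C1 and C8 are the alkyne carbons, so a ring closes. The nitrogen-sulfur bond stays in place.

What changes from one member to the other is the group on C1: a cyclopropyl group in the cyclopropyl member, a 3-furyl group in the 3-furyl member. Each is bonded directly to C1 through a ring carbon, so the group sits on an atom that gains a bond. The cyclopropyl group is a three-membered ring of carbons. The 3-furyl group is a five-membered ring of four carbons and one oxygen, and its point of attachment is a carbon not bonded to that oxygen.

Each product is an isothiazole, a five-membered ring of sulfur, nitrogen and three carbons. Around the ring run S4, N7, C9, C1 and C8, with the phenyl ring on C9, the group on C1 and the hydrogen on C8.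

At 1.0 kcal/mol or less a gap counts as too close to call; the barriers are given in electronic energy, all of them at B3LYP-D3(BJ)/def2-SVP; the energies in both media rest on the geometries optimised in the gas phase; the zero of both barriers is the separated molecules. In the gas phase the calculation gives 8.8 kcal/mol for the cyclopropyl member and 7.4 kcal/mol for the 3-furyl member; the 3-furyl member's is the lower by 1.4 kcal/mol. In a conductor-like polarizable continuum model of acetonitrile the barrier is 11.4 kcal/mol for the cyclopropyl member and 10.2 kcal/mol for the 3-furyl member: the 3-furyl member has the lower barrier, by 1.2 kcal/mol. The barriers move by +2.6 kcal/mol for the cyclopropyl member and by +2.8 kcal/mol for the 3-furyl member between the gas phase and the conductor-like model of acetonitrile; the 3-furyl member's barrier less the cyclopropyl member's makes a gap of -1.4 kcal/mol before the change and of -1.2 kcal/mol after, a move of 0.2 kcal/mol. Among 383 counted pairs that 291 reactions of the class form, barriers move by 2.4 kcal/mol in the median, gaps by 0.2 kcal/mol, each taken without its sign; in eight of ten pairs the gap moves by 0.6 kcal/mol at most; 134 of the pairs have a gap that is called in the gas phase: in the conductor-like model of acetonitrile the order is kept in 101 of these, turned round in none and too close to call in 33; this pair is one of those counted. If a further pair of this class is in question, the gap in the gas phase stands for the gap in the conductor-like model of acetonitrile, give or take 0.6 kcal/mol in eight cases of ten; the barriers themselves move at least twice as far: 2.4 kcal/mol in the median against 0.2 kcal/mol; these numbers leave aside how near the continuum model comes to the truth. This pair's own move of the gap, 0.2 kcal/mol, lies within the 0.6 kcal/mol that covers eight cases of ten; the pair's order holds: the 3-furyl member has the lower barrier in the gas phase and in the conductor-like model of acetonitrile.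

How often such an estimate holds was counted on some computed cases of the class; for further cases it may hold less often.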